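`Fc1ccc[c:5]([S@@+:7]([CH2-:1])[CH2:2][CH3:6])c1`

I start with what is drawn. S7 carries a formal plus charge and three carbon groups: a fluorinated aryl ring through C5, a bare methylene C1 with a formal minus charge, and an ethyl group through C2. The end carbon of that ethyl group, C6, bears H6.

I write the step down: `Fc1ccc[c:5]([S@@+:7]([CH2-:1])[CH2:2][CH3:6])c1>>Fc1ccc[c:5]([S:7][CH3:1])c1.[CH2:2]=[CH2:6]`.

Now I read the two sides. H6-C1 forms. H6-C6 breaks. C2-S7 breaks. C6-C2 rises to a double bond. On the right, C1 is a methyl group on S7, and C2 and C6 have left as ethylene.

As drawn, from left to right, this step is an alpha',beta elimination of a free sulfonium ylide over five centres, the ylide carbon taking the beta hydrogen, giving an alkene and a sulfide.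

What would one expect from these structures? The forecaster reasoned that C1 should act as an internal base on H6. It reasoned that the fluorinated ring would make sulfur a better leaving group and would also weaken C1 as a base, and it judged that the two effects would roughly offset. The forecaster thought that sulfur would already stabilise C1 and that taking a proton from an unactivated carbon would be hard going. It expected the cyclic arrangement, the growing pi bond of ethylene and the release of charge separation to ease the barrier.

The forecaster reasoned that a charge-separated reactant would be high in energy. It judged the bond exchange itself to be roughly neutral, and it expected the gain to come mainly from quenching the ylide. The forecaster concluded that the step would run clearly downhill.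

Now I need energies. The level is ωB97M-V/def2-TZVP//B3LYP-D3(BJ)/def2-SVP in the gas phase, the energies are given in electronic energy and a barrier is counted from the reactant at its lowest located minimum, unless something else is named.

The calculation finds a barrier of 20.7 kcal/mol above the reactant at its lowest located minimum, in electronic energy at ωB97M-V/def2-TZVP//B3LYP-D3(BJ)/def2-SVP in the gas phase.

The blind forecast of 24.0 kcal/mol for the barrier in electronic energy above the reactant at its lowest located minimum at ωB97M-V/def2-TZVP//B3LYP-D3(BJ)/def2-SVP in the gas phase turned out 3.3 kcal/mol too high.

I change the kind of energy one move at a time. First comes a barrier of 18.4 kcal/mol above the reactant at its lowest located minimum, in electronic energy with zero-point energy at ωB97M-V/def2-TZVP//B3LYP-D3(BJ)/def2-SVP in the gas phase. Enthalpy is next, with a barrier of 18.0 kcal/mol above the reactant at its lowest located minimum, in enthalpy at ωB97M-V/def2-TZVP//B3LYP-D3(BJ)/def2-SVP in the gas phase. Free energy brings a barrier of 18.5 kcal/mol above the reactant at its lowest located minimum, in free energy (harmonic, 1 atm) at ωB97M-V/def2-TZVP//B3LYP-D3(BJ)/def2-SVP in the gas phase.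

The treatment of low modes after Grimme gives each vibration an entropy between that of a harmonic oscillator and that of a free rotor, closer to the rotor the softer the vibration, while zero-point energy and enthalpy stay harmonic. With that treatment I have a barrier of 18.7 kcal/mol above the reactant at its lowest located minimum, in free energy (low modes after Grimme, 1 atm) at ωB97M-V/def2-TZVP//B3LYP-D3(BJ)/def2-SVP in the gas phase.

The standard state is my final change. Harmonic modes give a barrier of 18.5 kcal/mol above the reactant at its lowest located minimum, in free energy (harmonic, 1 M) at ωB97M-V/def2-TZVP//B3LYP-D3(BJ)/def2-SVP in the gas phase. The Grimme treatment gives a barrier of 18.7 kcal/mol above the reactant at its lowest located minimum, in free energy (low modes after Grimme, 1 M) at ωB97M-V/def2-TZVP//B3LYP-D3(BJ)/def2-SVP in the gas phase.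

I end on where the step leads. The path closes with a reaction energy of -30.2 kcal/mol between the minima at the two ends of the path, in electronic energy at ωB97M-V/def2-TZVP//B3LYP-D3(BJ)/def2-SVP in the gas phase. I also note a reaction energy of -34.9 kcal/mol between the minima at the two ends of the path, in electronic energy at B3LYP-D3(BJ)/def2-SVP in the gas phase. Then I take a reaction energy of -26.8 kcal/mol between the separate, relaxed molecules of the two sides, in electronic energy at ωB97M-V/def2-TZVP//B3LYP-D3(BJ)/def2-SVP in the gas phase.

The blind forecast of -28.0 kcal/mol for the reaction energy in electronic energy between the separate, relaxed molecules of the two sides at ωB97M-V/def2-TZVP//B3LYP-D3(BJ)/def2-SVP in the gas phase turned out 1.2 kcal/mol too low, which counts as a hit.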